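The forecaster in this case could see the structures and the bonds that change, and it could see no computed number of any kind. The step as drawn is `CC(C)[N:2]=[N+:1]=[N-:7].N#CC[CH:9]=[CH2:4]>>CC(C)[N:2]1[N:1]=[N:7][CH2:4][C@@H:9]1CC#N`. As drawn, from left to right, this step is a 1,3-dipolar cycloaddition of an azide to an alkene. Partner A is `CC(C)[N:2]=[N+:1]=[N-:7]`, which bears N1, N2 and N7, and partner B is `[CH2:4]=[CH:9]CC#N`, which bears C4 and C9.

What the drawing itself offers is plain. N2 carries the isopropyl group, N7 is the terminal nitrogen of the azide chain, and N1 stands between them. C4 is the terminal methylene carbon of the alkene, and C9 is the internal carbon that bears the cyanomethyl group. Two bonds form, N2-C9 and N7-C4, and the product holds a ring of five atoms: N2, N1, N7, C4 and C9. In that ring C9-C4 drops to a single bond and N2-N1 drops to a single bond, while the cyano group is drawn alike on both sides.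

The forecaster judged the alkene to be essentially unactivated, since it thought one saturated carbon insulated the double bond from the cyano group. It assumed the alkyl azide to be unactivated as well. The forecaster argued that both partners would have to give up much of their pi bonding and bend before the new bonds were well formed. It reasoned that two molecules combining into one would pay an entropic penalty in free energy. The forecaster inferred a figure for the free energy barrier from these costs.

For the geometry, the forecaster mistook N7 for the more nucleophilic end of the dipole, which in an azide is the substituted nitrogen, here N2, and reasoned that C4 would be the less encumbered carbon. On that reasoning, N7-C4 should be the shorter of the two forming bonds. N2-C9 was expected to be the longer, since the forecaster thought the isopropyl and cyanomethyl groups would interfere at that end. The forecaster pictured both distances as clearly above their final values and the ring as clearly organised. It concluded that the transition state would be central along the path.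

The calculation locates a saddle point with a single imaginary frequency of 395i cm-1, and the path runs in one stage. At the transition state the reacting atoms form a ring of five atoms. The optimised structure has N7-C4 at 2.12 Å at the transition state. The forecast of 2.10 Å for N7-C4 proved 0.02 Å too short, which counts as a hit. For the bond to the isopropyl-bearing nitrogen, the same structure has N2-C9 at 2.13 Å. The forecast of 2.30 Å for N2-C9 proved 0.17 Å too long. The product end offers the reference for both distances, with N7-C4 at 1.48 Å at the product end of the path and N2-C9 at 1.47 Å.

How far these bonds have come is a question of bond orders, and by bond order is meant the Wiberg bond order in the IAO basis, by charge the IAO charge, at B3LYP-D3(BJ)/def2-SVP. The saddle point carries an N2-C9 bond order of 0.34 at the transition state and an N7-C4 bond order of 0.39. Within the two partners the computed structure shows an N2-N1 bond order of 1.44, a C9-C4 bond order of 1.54 and an N1-N7 bond order of 2.07. N2-C9 stands at 35% of its change in bond order, and N7-C4 stands at 39% of its change in bond order. On average the two forming bonds stand at 37% of their change in bond order. At the transition state, N7-C4 and N2-C9 are about equally far along. As to where the saddle point stands along the path, the blind forecast that the transition state would be central does not hold: this is an early transition state.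

What remains is the energy of the step. Unless something else is named, an energy here is a free energy (low modes after Grimme, 1 atm) at ωB97M-V/def2-TZVP on geometries from B3LYP-D3(BJ)/def2-SVP in the gas phase and a barrier is counted from the separated molecules. The geometry of the saddle point costs 21.8 kcal/mol of electronic energy to distort partner A into its transition-state shape at B3LYP-D3(BJ)/def2-SVP in the gas phase. The same geometry asks 8.8 kcal/mol of electronic energy to distort partner B into its transition-state shape at B3LYP-D3(BJ)/def2-SVP in the gas phase. Against these costs stands an electronic interaction energy of -18.8 kcal/mol between the two distorted partners at the transition state at B3LYP-D3(BJ)/def2-SVP in the gas phase. Over the whole step the calculation gives a -12.0 kcal/mol reaction energy between the separate, relaxed molecules of the two sides, in free energy (low modes after Grimme, 1 atm) at ωB97M-V/def2-TZVP//B3LYP-D3(BJ)/def2-SVP in the gas phase. The climb to the saddle point appears first as a barrier that comes to 11.7 kcal/mol above the separated molecules, in electronic energy at B3LYP-D3(BJ)/def2-SVP in the gas phase. In free energy the step has a barrier that comes to 32.5 kcal/mol above the separated molecules, in free energy (low modes after Grimme, 1 atm) at ωB97M-V/def2-TZVP//B3LYP-D3(BJ)/def2-SVP in the gas phase. The blind forecast of 32.0 kcal/mol for the barrier in free energy (low modes after Grimme, 1 atm) above the separated molecules at ωB97M-V/def2-TZVP//B3LYP-D3(BJ)/def2-SVP in the gas phase proved 0.5 kcal/mol too low, which counts as a hit.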